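For the step `C[C:4]#[N+:7][CH2-:9].COC(OC)[C:1]#[C:3]C>>COC(OC)[C:1]1=[C:3](C)[C:4](C)=[N:7][CH2:9]1`, which bonds change, and what do two kinds of calculation give for its barrier beside other steps of its class?

The bonds to be made are C4-C3 and C9-C1, and no bond has to be broken outright. The step drawn here, read from left to right, is a 1,3-dipolar cycloaddition of a nitrile ylide to an alkyne. The ylide `[CH2-:9][N+:7]#[C:4]C` is a chain of three heavy atoms: C4 carries a methyl group and a triple bond to N7, N7 carries the formal positive charge, and C9 is a methylene end with the formal negative charge. The alkyne `C[C:3]#[C:1]C(OC)OC` has its triple bond between C3 and C1, with a methyl group on C3 and a dimethoxymethyl group on C1. The product `COC(OC)[C:1]1=[C:3](C)[C:4](C)=[N:7][CH2:9]1` has a new five-membered ring with one nitrogen atom and no formal charge. In that ring C3-C1 is a double bond, C4 bears a carbon-nitrogen double bond, and C9 is a ring methylene between N7 and C1.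

Both barriers are electronic energies in the gas phase, counted from the separated molecules, on geometries from B3LYP-D3(BJ)/def2-SVP. This step's barrier reads 12.1 kcal/mol at B3LYP/def2-SVP and 4.9 kcal/mol at B3LYP-D3(BJ)/def2-SVP, a move by -7.2 kcal/mol. That move has a median of -6.3 kcal/mol in its class (143 steps computed alike) and runs from -9.1 kcal/mol to -5.2 kcal/mol in eight of ten: this step lies inside that span. To estimate the barrier at B3LYP-D3(BJ)/def2-SVP of a next step computed alike, take its barrier at B3LYP/def2-SVP, add the median of the class and keep 2.8 kcal/mol as allowance; eight of ten or more of the counted steps lay inside. This step's own barriers, 12.1 kcal/mol at B3LYP/def2-SVP and 4.9 kcal/mol at B3LYP-D3(BJ)/def2-SVP, differ by 7.2 kcal/mol; with the median added the sum reads 5.8 kcal/mol and misses by 0.9 kcal/mol: within the allowance. This step is not among the 143 steps counted.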